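Look at the bonds to be made and broken in `C/[C:2]([CH3:9])=[CH:4]/[CH:6]=[N:8]/Cc1ccccc1>>C[C:2](=[CH2:9])/[CH:4]=[CH:6]\[NH:8]Cc1ccccc1`: H9-N8 is the one you have to make, and H9-C9 is the one you have to break.

The step drawn here, read from left to right, is a [1,5] sigmatropic shift of hydrogen from a methyl group, cis to the imine carbon and facing the lone pair of nitrogen, to the nitrogen of a 1-azadiene, giving a dienamine.

What do you have on the left? You have an imine, with its double bond between C6 and N8, and a carbon-carbon double bond between C2 and C4, and the single bond C4-C6 links the two. What sits on N8? A benzyl group, drawn trans to C4 across the double bond to C6. What sits on C2? Two methyl groups, and C9 is the carbon of the one that carries H9. You can count three hydrogens on C9 here, and one each on C4 and C6.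

And on the right? You have a dienamine, an isomer of the imine. The former H9 is bonded to N8, and that nitrogen now bears H9, the benzyl group and C6. C9 is a methylene end with two hydrogens. How do the double bonds change places? C9-C2 rises to a double bond. C2-C4 drops to a single bond. C4-C6 rises to a double bond. C6-N8 drops to a single bond. Which way round is the new double bond drawn? C2 and N8 stand cis across C4-C6.

The geometries, the harmonic frequencies and the energies all come from one level, B3LYP-D3(BJ)/def2-SVP in the gas phase; in this class one molecule becomes another; each reaction energy is the difference between the reactant and the product, each at its lowest located minimum: what the product side has, less what the reactant side has. This step has an electronic reaction energy of 2.6 kcal/mol; with zero-point energy it stands at 3.8 kcal/mol: a correction of +1.2 kcal/mol. Every vibration keeps some energy even at absolute zero, its zero-point energy; the number of molecules stays the same, so no free motion is traded for vibration: the correction comes from vibrations that have grown stiffer or softer. Taking every class together, over 14,077 computed steps in which one molecule becomes another, none larger than 26 non-hydrogen atoms, the middle one of the corrections is 0.0 kcal/mol; four in five stay between -0.9 kcal/mol and +1.8 kcal/mol; without a class to go by, the estimate is the electronic reaction energy itself, give or take 1.8 kcal/mol. +0.9 kcal/mol is the median correction of 71 counted steps of this one class; four in five of them lie from +0.8 kcal/mol to +1.2 kcal/mol; this step's own correction lies at the upper end of that range. To estimate the reaction energy with zero-point energy of a further step of this class, add 0.9 kcal/mol to its electronic reaction energy and allow 0.3 kcal/mol, that range's farthest reach from its median; what the margin covers is the correction's spread, not the error of a reaction energy. This step by the coarser rule: 2.6 kcal/mol unchanged, against 3.8 kcal/mol from the calculation, a gap of 1.2 kcal/mol, inside that rule's margin of 1.8 kcal/mol. By the class's rule the estimate is 2.6 kcal/mol plus 0.9 kcal/mol, or 3.5 kcal/mol: a gap of 0.3 kcal/mol to the computed 3.8 kcal/mol, inside that rule's margin of 0.3 kcal/mol; the nearer estimate is the class's.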